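`C[Si:4](C)(C)[C@@H:3]1[CH:8]=[CH:7][CH:1]=[C:5]1C(F)F`

On the saturated ring carbon C3 of `C[Si:4](C)(C)[C@@H:3]1[CH:8]=[CH:7][CH:1]=[C:5]1C(F)F` stand a trimethylsilyl group and one hydrogen, and its two ring neighbours differ: C8 carries one hydrogen, while C5 carries the difluoromethyl group and no hydrogen. The ring of this molecule has five carbon atoms. Going round it from the silicon-bearing carbon, the order of atoms is C3, C8, C7, C1, C5, and C5 is bonded back to C3. The four ring atoms other than C3 are unsaturated, and C7 and C1 carry one hydrogen each. The silicon atom Si4 bears three methyl groups, and the difluoromethyl carbon bears two fluorine atoms and one hydrogen. With labels on the reacting atoms, the reaction is `C[Si:4](C)(C)[C@@H:3]1[CH:8]=[CH:7][CH:1]=[C:5]1C(F)F>>C[Si:4](C)(C)[C@H:8]1[CH:3]=[C:5](C(F)F)[CH:1]=[CH:7]1`. The trimethylsilyl group moves to C8, the ring neighbour of C3 that carries only a hydrogen: Si4-C8 forms and Si4-C3 breaks. The ring's double bonds shift in the same step: C3-C5 rises to a double bond, C7-C1 rises to a double bond, C8-C7 drops to a single bond and C1-C5 drops to a single bond. The product is `C[Si:4](C)(C)[C@@H:8]1[CH:7]=[CH:1][C:5](C(F)F)=[CH:3]1`, again a ring of five carbon atoms. In it, C8 is the saturated ring carbon and holds the trimethylsilyl group and its own hydrogen. C3 is now an unsaturated ring carbon, keeps its hydrogen and stands between C8 and C5. The difluoromethyl group stays on C5, so one ring atom, C3, now separates the silicon-bearing carbon from the carbon with that group. On the other side of the ring, C7 and C1 keep their hydrogens and stand between C8 and C5. A card of this reaction's class is counted over 43 reactions that we have computed ourselves, each with a path that joins its two ends; each is, as drawn, a [1,5]-sigmatropic shift of a silyl group around a cyclopentadiene ring; all of them are computed here along the path that moves the silyl group from the saturated ring carbon to the neighbouring ring carbon on the side away from the ring's other group, and start from a 5-(dimethylsilyl)cyclopentadiene with a group at position 1, a 5-silylcyclopentadiene with a group at position 1 or a 5-(trimethylsilyl)cyclopentadiene with a group at position 1; the same holds of this reaction, which is not one of them. At ωB97M-V/def2-TZVP//B3LYP-D3(BJ)/def2-SVP in the gas phase, all energies are electronic; a barrier counts from the minimum at the reactant end of the path. The card's median barrier, 12.8 kcal/mol, serves as the estimate for this reaction; eight of ten of the card's barriers lie between 12.3 kcal/mol and 14.3 kcal/mol. With each member left out in turn, the median of the others misses its barrier by 0.7 kcal/mol on the mean and comes within two kcal/mol for 91% of them. For this reaction the calculation gives a barrier of 13.0 kcal/mol. This barrier lies inside the span in which eight of ten of the card's barriers lie. The estimate came out 0.2 kcal/mol too low, a miss smaller than the card's mean error of 0.7 kcal/mol. At the saddle point, Si4-C8: between 2.14 Å and 2.20 Å in eight of ten of the card's reactions, 2.15 Å in their median, which is the estimate, 2.21 Å in the calculation, 0.06 Å apart; Si4-C3: between 2.14 Å and 2.19 Å in eight of ten of the card's reactions, 2.16 Å in their median, which is the estimate, 2.24 Å in the calculation, 0.08 Å apart. As judged by how far its bonds have changed, the saddle point is central.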